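`CC(C)[C:8]1=[C:2](C)[CH2:1][N:5]=[N:7][CH2:9]1`

An isopropyl group sits on C8 and a methyl group on C2, and these two carbons share the carbon-carbon double bond of the ring. C9 stands next to C8 and C1 next to C2; both are methylene carbons with no substituent. Each of them is bonded to one nitrogen of the N5-N7 double bond: C9 to N7, C1 to N5. The ring as drawn has six members, and each substituted carbon lies one bond away from a methylene end. The step is `CC(C)[C:8]1=[C:2](C)[CH2:1][N:5]=[N:7][CH2:9]1>>CC(C)[C:8]([C:2](C)=[CH2:1])=[CH2:9].[N:7]#[N:5]`. The step drawn here, read from left to right, is a retro-Diels-Alder loss of dinitrogen from a 3,6-dihydropyridazine to a diene. Read across the arrow, C9-N7 and C1-N5 break. C9-C8 rises to a double bond, C2-C1 rises to a double bond, C8-C2 drops to a single bond, and N5-N7 rises to a triple bond. The isopropyl and methyl groups end up on the two inner carbons of the diene.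

The saddle point and the minima on both sides were optimised at B3LYP-D3(BJ)/def2-SVP, and every other level here is a single point on those geometries. How high is the barrier of this step, what reaction energy goes with it, and how far do these numbers differ from level to level? What follows is electronic energy at B3LYP-D3(BJ)/def2-SVP in the gas phase wherever nothing else is named, with each barrier counted from the reactant at its lowest located minimum. For the step as drawn, the calculation gives a barrier of 12.1 kcal/mol in electronic energy above the reactant at its lowest located minimum at B3LYP-D3(BJ)/def2-SVP in the gas phase. Carrying the ring through to the diene and dinitrogen comes with a -27.7 kcal/mol reaction energy in electronic energy between the separate, relaxed molecules of the two sides at B3LYP-D3(BJ)/def2-SVP in the gas phase.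

Now the single points on the same structures, one level after another. The first of them returns a barrier of 11.7 kcal/mol in electronic energy above the reactant at its lowest located minimum at B3LYP/6-31G(d)//B3LYP-D3(BJ)/def2-SVP in the gas phase. For the two sides of the step it has a -29.9 kcal/mol reaction energy in electronic energy between the separate, relaxed molecules of the two sides at B3LYP/6-31G(d)//B3LYP-D3(BJ)/def2-SVP in the gas phase. Set against B3LYP-D3(BJ)/def2-SVP, B3LYP/6-31G(d)//B3LYP-D3(BJ)/def2-SVP moves the barrier, counted from the reactant at its lowest located minimum, by 0.4 kcal/mol, which counts as about the same, both in electronic energy in the gas phase. The second single point brings a barrier of 13.9 kcal/mol in electronic energy above the reactant at its lowest located minimum at M06-2X/def2-TZVP//B3LYP-D3(BJ)/def2-SVP in the gas phase. Its value for the two sides is a -35.1 kcal/mol reaction energy in electronic energy between the separate, relaxed molecules of the two sides at M06-2X/def2-TZVP//B3LYP-D3(BJ)/def2-SVP in the gas phase. Set against B3LYP-D3(BJ)/def2-SVP, M06-2X/def2-TZVP//B3LYP-D3(BJ)/def2-SVP raises the barrier, counted from the reactant at its lowest located minimum, by 1.8 kcal/mol, both in electronic energy in the gas phase. The third single point yields a barrier of 16.0 kcal/mol in electronic energy above the reactant at its lowest located minimum at ωB97X-D/def2-TZVP//B3LYP-D3(BJ)/def2-SVP in the gas phase. The two sides of the step then stand at a -31.8 kcal/mol reaction energy in electronic energy between the separate, relaxed molecules of the two sides at ωB97X-D/def2-TZVP//B3LYP-D3(BJ)/def2-SVP in the gas phase. Set against B3LYP-D3(BJ)/def2-SVP, ωB97X-D/def2-TZVP//B3LYP-D3(BJ)/def2-SVP raises the barrier, counted from the reactant at its lowest located minimum, by 3.9 kcal/mol, both in electronic energy in the gas phase.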